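Two bonds have to be made in `CCC(=O)[N-:1][N+:6](C)=[CH2:2].CC[C:4]#[CH:3]>>CCC(=O)[N:1]1[N:6](C)[CH2:2][CH:3]=[C:4]1CC`: C2-C3 and N1-C4. No bond is lost outright, yet C2-N6 drops to a single bond, and the triple bond C3-C4 ends as a double bond. On the left of the board, N1 carries the negative charge and N6 the positive one; on the right both are neutral. Reading around the product, we meet five ring atoms: N1, N6, C2, C3 and C4. The methyl group stays on N6, the ethyl group on C4 and the acyl group on N1. As drawn, from left to right, this step is a 1,3-dipolar cycloaddition of an azomethine imine to an alkyne.

We find the saddle point and the minima on both sides by optimising at B3LYP-D3(BJ)/def2-SVP, in gas phase. Every other level is a single point on those geometries. That leaves us with open questions. How high is the barrier at the level of the geometry? How far does the number differ once we take the energy again at another level? What does the dispersion term do by itself? And where does the reaction energy stand at each level? For what we write from here on, unless the sentence names something else, read every energy as electronic energy at B3LYP-D3(BJ)/def2-SVP in the gas phase and every barrier as measured from the separated molecules.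

We take the shifts ahead of the barriers themselves, one level at a time. What does the first alternative on our list do to the barrier? In electronic energy in the gas phase, the change from B3LYP-D3(BJ)/def2-SVP to B3LYP/6-31G(d)//B3LYP-D3(BJ)/def2-SVP raises the barrier, counted from the separated molecules, by 6.6 kcal/mol. And what does the dispersion term do at the geometry's own level? At B3LYP-D3(BJ)/def2-SVP, in electronic energy, the D3(BJ) dispersion term lowers the barrier, counted from the separated molecules, by 8.2 kcal/mol. We go on to the next name on the board. In electronic energy in the gas phase, the change from B3LYP-D3(BJ)/def2-SVP to ωB97M-V/def2-TZVP//B3LYP-D3(BJ)/def2-SVP raises the barrier, counted from the separated molecules, by 4.4 kcal/mol. Two names remain, and we take them in turn. In electronic energy in the gas phase, the change from B3LYP-D3(BJ)/def2-SVP to ωB97X-D/def2-SVP//B3LYP-D3(BJ)/def2-SVP raises the barrier, counted from the separated molecules, by 2.7 kcal/mol. Then, for the second of them, in electronic energy in the gas phase, the change from B3LYP-D3(BJ)/def2-SVP to ωB97X-D/def2-TZVP//B3LYP-D3(BJ)/def2-SVP raises the barrier, counted from the separated molecules, by 5.3 kcal/mol.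

Now the barriers themselves, in the same order of levels. With the saddle point and the minima on both sides kept as optimised at B3LYP-D3(BJ)/def2-SVP, the barrier in electronic energy above the separated molecules in the gas phase comes to 6.7 kcal/mol at B3LYP-D3(BJ)/def2-SVP, 13.3 kcal/mol at B3LYP/6-31G(d), 14.9 kcal/mol at B3LYP/def2-SVP, 11.1 kcal/mol at ωB97M-V/def2-TZVP, 9.4 kcal/mol at ωB97X-D/def2-SVP and 12.0 kcal/mol at ωB97X-D/def2-TZVP.

Now the whole step, from the separated reactants to the relaxed product. What does each level give for it? We keep the same order on the board. The calculation opens the column with a -65.5 kcal/mol reaction energy between the separate, relaxed molecules of the two sides, in electronic energy at B3LYP-D3(BJ)/def2-SVP in the gas phase. Next stands a -57.1 kcal/mol reaction energy between the separate, relaxed molecules of the two sides, in electronic energy at B3LYP/6-31G(d)//B3LYP-D3(BJ)/def2-SVP in the gas phase, and beside it we write a -56.8 kcal/mol reaction energy between the separate, relaxed molecules of the two sides, in electronic energy at B3LYP/def2-SVP//B3LYP-D3(BJ)/def2-SVP in the gas phase. The following entry is a -64.2 kcal/mol reaction energy between the separate, relaxed molecules of the two sides, in electronic energy at ωB97M-V/def2-TZVP//B3LYP-D3(BJ)/def2-SVP in the gas phase. Two entries close the column: a -72.2 kcal/mol reaction energy between the separate, relaxed molecules of the two sides, in electronic energy at ωB97X-D/def2-SVP//B3LYP-D3(BJ)/def2-SVP in the gas phase and a -64.0 kcal/mol reaction energy between the separate, relaxed molecules of the two sides, in electronic energy at ωB97X-D/def2-TZVP//B3LYP-D3(BJ)/def2-SVP in the gas phase.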